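The ring of atoms in which the bonds change has five members at the saddle point, and it is assembled from the two molecules of this step: `COC(=O)C[N+:2](=[CH2:9])[O-:6].COC(=O)O[CH:8]=[CH2:1]>>COC(=O)C[N:2]1[CH2:9][CH2:1][C@@H:8](OC(=O)OC)[O:6]1`. As drawn, from left to right, this step is a 1,3-dipolar cycloaddition of a nitrone to an alkene.

The structures as drawn state what has to happen. In `COC(=O)C[N+:2](=[CH2:9])[O-:6]`, N2 carries a positive charge; it is double-bonded to the methylene carbon C9 and singly bonded to O6, which carries the negative charge. The third substituent on N2 is a methylene group that leads to the ester group. In `COC(=O)O[CH:8]=[CH2:1]`, a double bond joins C8 to the terminal carbon C1, and C8 bears the methoxycarbonyloxy group. Two bonds form: C9-C1 closes one side of the new ring and O6-C8 closes the other. C9-N2 drops to a single bond, and C1-C8 drops to a single bond. In the product, `COC(=O)C[N:2]1[CH2:9][CH2:1][C@@H:8](OC(=O)OC)[O:6]1`, the atoms N2, C9, C1, C8 and O6 make up a ring of five atoms, and the formal charges are gone. The transition state is exo, with the methoxycarbonyloxy group as the reference group on the alkene.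

The saddle point and the minima on both sides were optimised at B3LYP-D3(BJ)/def2-SVP; every other level named below is a single point on those geometries. The discussion concerns this one saddle point and these levels. How high does the saddle point lie at the level where it was located? What does each of the other levels give for it, and how far does each stand from the geometry's own level?

Unless something else is named, an energy here is an electronic energy at B3LYP-D3(BJ)/def2-SVP in the gas phase and a barrier is counted from the separated molecules. The calculation assigns the saddle point a barrier of 3.9 kcal/mol above the separated molecules, in electronic energy at B3LYP-D3(BJ)/def2-SVP in the gas phase. Three single-point levels remain, taken here in turn. The first of them gives a barrier of 13.2 kcal/mol above the separated molecules, in electronic energy at B3LYP/6-31G(d)//B3LYP-D3(BJ)/def2-SVP in the gas phase. For the second, the saddle point has a barrier of 12.8 kcal/mol above the separated molecules, in electronic energy at ωB97X-D/def2-TZVP//B3LYP-D3(BJ)/def2-SVP in the gas phase. The third returns a barrier of 10.8 kcal/mol above the separated molecules, in electronic energy at ωB97M-V/def2-TZVP//B3LYP-D3(BJ)/def2-SVP in the gas phase.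

Now the reaction energies, in the same order of levels, beginning with the level of the geometries. The step as drawn has a -42.9 kcal/mol reaction energy between the separate, relaxed molecules of the two sides, in electronic energy at B3LYP-D3(BJ)/def2-SVP in the gas phase. Beside it stands a -36.3 kcal/mol reaction energy between the separate, relaxed molecules of the two sides, in electronic energy at B3LYP/6-31G(d)//B3LYP-D3(BJ)/def2-SVP in the gas phase. The next entry is a -40.6 kcal/mol reaction energy between the separate, relaxed molecules of the two sides, in electronic energy at ωB97X-D/def2-TZVP//B3LYP-D3(BJ)/def2-SVP in the gas phase. The last is a -44.8 kcal/mol reaction energy between the separate, relaxed molecules of the two sides, in electronic energy at ωB97M-V/def2-TZVP//B3LYP-D3(BJ)/def2-SVP in the gas phase.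

There remains the distance between each single-point barrier and the barrier at the level of the geometries, again in the same order. In electronic energy in the gas phase, the change from B3LYP-D3(BJ)/def2-SVP to B3LYP/6-31G(d)//B3LYP-D3(BJ)/def2-SVP raises the barrier, counted from the separated molecules, by 9.3 kcal/mol. Next, in electronic energy in the gas phase, the change from B3LYP-D3(BJ)/def2-SVP to ωB97X-D/def2-TZVP//B3LYP-D3(BJ)/def2-SVP raises the barrier, counted from the separated molecules, by 8.9 kcal/mol. Last, in electronic energy in the gas phase, the change from B3LYP-D3(BJ)/def2-SVP to ωB97M-V/def2-TZVP//B3LYP-D3(BJ)/def2-SVP raises the barrier, counted from the separated molecules, by 6.9 kcal/mol.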